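The bonds to be made and broken can be read from the labels of `Cl[C:8]#[N+:9][O-:1].CCS(=O)(=O)[C:6]#[N:7]>>CCS(=O)(=O)[c:6]1[o:1][n:9][c:8](Cl)[n:7]1`. The step drawn here, read from left to right, is a 1,3-dipolar cycloaddition of a nitrile oxide to a nitrile.

Which bonds are made? Two bonds form, C8-N7 and O1-C6. Each joins an atom of one molecule to an atom of the other: C8 and O1 belong to the nitrile oxide `Cl[C:8]#[N+:9][O-:1]`, N7 and C6 to the nitrile `CCS(=O)(=O)[C:6]#[N:7]`. The three-atom chain O1, N9, C8 meets the two-atom unit C6, N7 at both of its ends.

Which bonds are broken? None is lost outright: every pair of atoms bonded on the left-hand side is still bonded on the right-hand side. What changes is the drawn order of two bonds. C8-N9 is a triple bond in the nitrile oxide, and N7-C6 is a triple bond in the nitrile. On the right-hand side neither is a triple bond. N9-O1 is drawn as a single bond in the nitrile oxide, and N9 and O1 are neighbours in the product too.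

What sits at the reacting atoms? C8 bears a chlorine atom. N9 carries a formal positive charge and O1 a formal negative charge. C6 is bonded to the sulfur of an ethylsulfonyl group, whose sulfur also holds two oxygen atoms and an ethyl group. N7 is bonded to C6 alone.

What is new in the product? `CCS(=O)(=O)[c:6]1[n:7][c:8](Cl)[n:9][o:1]1` holds a five-membered ring of O1, N9, C8, N7 and C6, closed by the two new bonds, with the chlorine atom on C8, the ethylsulfonyl group on C6 and no formal charge.

Gas phase, electronic energies, barriers from the separated molecules; the geometries come from B3LYP-D3(BJ)/def2-SVP. This step's barrier reads 2.4 kcal/mol at B3LYP-D3(BJ)/def2-SVP and 7.0 kcal/mol at ωB97M-V/def2-TZVP, a move by +4.6 kcal/mol. In its class, 63 steps computed alike, the same change comes to +3.8 kcal/mol in the median and to between +3.1 kcal/mol and +4.5 kcal/mol in eight of ten: this step lies over the upper end of that span. What to allow for on a next step of this class computed alike: 0.7 kcal/mol around the barrier at B3LYP-D3(BJ)/def2-SVP with the class's median added, as in eight of ten or more of these steps. For this step the sum is 6.2 kcal/mol and the barrier at ωB97M-V/def2-TZVP 7.0 kcal/mol: 0.8 kcal/mol apart, outside the allowance; taken as it is, the barrier at B3LYP-D3(BJ)/def2-SVP misses that at ωB97M-V/def2-TZVP by 4.6 kcal/mol; this step is itself among the 63 steps counted.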